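Question: for the addition of `COC(=O)[C:3](C#N)=[N+:7]=[N-:9]` to `N#CC[CH:6]=[CH2:4]` giving `COC(=O)[C@:3]1(C#N)[N:7]=[N:9][C@@H:6](CC#N)[CH2:4]1`, follow the bond changes along the computed path and state where the transition state lies, whether the two new bonds change together or one after the other, and how high the barrier is.

Answer. Start with what the drawn structures show. In the diazo compound, C3 carries a methyl ester group and a cyano group, and it is doubly bonded to N7, which bears a formal positive charge. N7 is in turn doubly bonded to the terminal N9, which bears a formal negative charge. In the alkene, C4 is an unsubstituted methylene end. C6 carries one hydrogen and a cyanomethyl group, so the second cyano group sits one carbon away from the reacting double bond.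

The product is a ring of five atoms made up of C3, N7, N9, C6 and C4. Two bonds form: C3-C4 is a new bond, and N9-C6 is a new bond. C3-N7 drops to a single bond and C4-C6 drops to a single bond, while N7 and N9 remain linked by a double bond in the drawing of the product. C3 keeps its ester and cyano groups and becomes a stereocentre, and so does C6 with its cyanomethyl group. At the transition state the reacting atoms form a ring of five atoms, with the ester carbonyl group s-cis to the reacting C3-N7 bond.

Three things are open. Where on the path does the transition state lie? Do the two new bonds change together or one after the other? How high is the barrier?

Two conventions are needed to read the path. For the energies, barriers are counted from the complex of the two partners; unless something else is named they are given in electronic energy, in the gas phase, at B3LYP-D3(BJ)/def2-SVP. For the bonds, by bond order is meant the Wiberg bond order in the IAO basis, by charge the IAO charge.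

Begin at the reactant end and look at the two contacts that will close the ring, carbon to carbon on one side and nitrogen to carbon on the other. In the calculation, at 2% of the stretch of the path in which the bonds change the electronic energy at B3LYP-D3(BJ)/def2-SVP in the gas phase is 11.9 kcal/mol above the complex of the two partners, with C3-C4 at 2.64 Å (bond order 0.05), N9-C6 at 2.52 Å (0.06).

The next thing to locate is the top of the energy profile. According to the computed path, the transition state lies at 42% of the stretch of the path in which the bonds change. The height there is a barrier in electronic energy above the complex of the two partners at B3LYP-D3(BJ)/def2-SVP in the gas phase that comes to 22.3 kcal/mol. A single-point energy on the same geometries yields a barrier in electronic energy above the complex of the two partners at ωB97M-V/def2-TZVP//B3LYP-D3(BJ)/def2-SVP in the gas phase that comes to 25.5 kcal/mol.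

Now move on toward the product end and look again at the same two contacts, at their lengths, at their bond orders and at the energy. On that side of the path, at 77% of the stretch of the path in which the bonds change the electronic energy at B3LYP-D3(BJ)/def2-SVP in the gas phase is 6.4 kcal/mol above the complex of the two partners, with C3-C4 at 1.84 Å (bond order 0.79), N9-C6 at 1.80 Å (0.77).

What remains is the question of sequence for the two ring-closing bonds. The computed bond orders settle it: along the path N9-C6 and C3-C4 change together.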